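Bonds to make and break in `[BH3-:3][NH3+:8].C/[CH:1]=[N:5]/c1ccc(Cl)cc1>>[BH2:3][NH2:8].C[CH2:1][NH:5]c1ccc(Cl)cc1`: H8-N5 and H3-C1 form, H8-N8 and B3-H3 break. The step drawn here, read from left to right, is a transfer of two hydrogens from an amine borane to an imine. The molecule on the left, `[BH3-:3][NH3+:8]`, has one boron, B3, and one nitrogen, N8, joined to each other, each with three hydrogens. H3 is one of the three on B3, and H8 is one of the three on N8. As drawn, B3 carries a formal negative charge and N8 a formal positive one. The other molecule, `C/[CH:1]=[N:5]/c1ccc(Cl)cc1`, has its reacting atoms in a carbon-nitrogen double bond, C1 to N5. C1 bears a methyl group and one hydrogen. N5 bears a benzene ring and no hydrogen, and the ring has chlorine para to N5. New in the products: C1-N5 drops to a single bond, C1 now bears two hydrogens beside its methyl group, and N5 now bears one hydrogen, giving a secondary amine. In the other product, B3 and N8 each bear two hydrogens, and neither atom has a formal charge. Barriers from the separated molecules, in electronic energy, in the gas phase, on geometries optimised at B3LYP-D3(BJ)/def2-SVP. +2.1 kcal/mol: by so much this step's barrier moves from M06-2X/def2-TZVP, 9.2 kcal/mol, to ωB97M-V/def2-TZVP, 11.3 kcal/mol. In its class, 73 steps computed alike, the same change comes to +1.6 kcal/mol in the median and to between +1.0 kcal/mol and +2.2 kcal/mol in eight of ten: this step lies inside that span. The barrier at ωB97M-V/def2-TZVP of a next step computed alike is estimated by its barrier at M06-2X/def2-TZVP with the class's median added, give or take 0.6 kcal/mol: it held in eight of ten or more of these steps. Taken as it is, this step's barrier at M06-2X/def2-TZVP misses the one at ωB97M-V/def2-TZVP by 2.1 kcal/mol; the class's median added gives a sum of 10.8 kcal/mol, 0.5 kcal/mol away: within the allowance. This step does not belong to the 73 steps counted.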